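Begin with what lay before the forecaster: the structures of one step and the bonds that change in it. The step is `F[C:8]([CH:3]=[CH2:7])=[CH2:9].Clc1ccccc1[CH:4]=[O:5]>>F[C:8]1=[CH:3][CH2:7][O:5][C@H:4](c2ccccc2Cl)[CH2:9]1`. The step drawn here, read from left to right, is a hetero-Diels-Alder reaction of a diene with a heterodienophile. Partner A is `[CH2:7]=[CH:3][C:8](=[CH2:9])F`, which bears C3, C7, C8 and C9, and partner B is `[O:5]=[CH:4]c1ccccc1Cl`, which bears C4 and O5.

Reading the drawing takes us some way. C9 of partner A joins C4 of partner B, and C7 joins O5, so two bonds form and a six-membered ring closes. C8-C3 rises to a double bond, while C9-C8, C3-C7 and C4-O5 each drop to a single bond. The fluorine stays on C8, and C4 keeps its chlorinated benzene ring. What the drawing cannot supply is any number: a barrier, a length, a bond order. So three things have to be known. How high is the climb? How long are the two new bonds at the saddle point? Where on the path does that saddle point stand?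

The forecaster reasoned that a carbonyl would be a poor partner for an unactivated diene. It thought that the fluorine on C8 would bring little help, and it judged that the chlorinated aryl group would polarize the carbonyl only modestly. On the lengths, the forecaster expected C7-O5 to be the shorter bond, since the oxygen end of the carbonyl would bond to the terminal carbon remote from the fluorine. C9-C4 should be the longer one, since it would form at the carbon bearing the aryl group and next to the fluorinated C8. The forecaster reasoned that such a barrier in a mildly exothermic step should place the transition state in the centre of the path.

Now to the calculation, and first to whether there is a single saddle point to speak of. The optimised structure has a single imaginary frequency of 515i cm-1, and the path runs in one stage.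

The height comes next. Energies are given in enthalpy at ωB97M-V/def2-TZVP//B3LYP-D3(BJ)/def2-SVP in the gas phase and a barrier is counted from the separated molecules, unless something else is named. The transition state computed for this step is the exo one; the endo one lies lower in energy. Two figures are on offer. The first is a 19.0 kcal/mol barrier at B3LYP-D3(BJ)/def2-SVP in the gas phase, in electronic energy, above the separated molecules. The second, the one under test, is a 25.1 kcal/mol barrier at ωB97M-V/def2-TZVP//B3LYP-D3(BJ)/def2-SVP in the gas phase, in enthalpy, above the separated molecules. The blind forecast of 30.0 kcal/mol for the barrier in enthalpy above the separated molecules at ωB97M-V/def2-TZVP//B3LYP-D3(BJ)/def2-SVP in the gas phase lies 4.9 kcal/mol over the calculated value.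

What is spent on reshaping the molecules? The electronic distortion energy of partner A at B3LYP-D3(BJ)/def2-SVP in the gas phase, 27.9 kcal/mol, is larger than that of partner B, 12.3 kcal/mol. Against that stands an electronic interaction energy of -21.1 kcal/mol between the two distorted partners at the transition state at B3LYP-D3(BJ)/def2-SVP in the gas phase. The step as a whole comes to a reaction energy of -22.7 kcal/mol at ωB97M-V/def2-TZVP//B3LYP-D3(BJ)/def2-SVP in the gas phase, in enthalpy, between the separate, relaxed molecules of the two sides.

The lengths need checking one bond at a time. For the carbon-carbon bond the optimised geometry has C9-C4 at 2.11 Å at the transition state. The forecast of 2.38 Å for C9-C4 is 0.27 Å longer than the calculated value. The carbon-oxygen bond comes in with C7-O5 at 1.96 Å. The forecast of 2.02 Å for C7-O5 is 0.06 Å longer than the calculated value and counts as a hit. For scale, the calculation closes the ring with C9-C4 at 1.54 Å at the product end of the path and C7-O5 at 1.41 Å.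

That leaves the position of the saddle point, and lengths alone do not answer it. By bond order is meant the Wiberg bond order in the IAO basis, by charge the IAO charge, at B3LYP-D3(BJ)/def2-SVP. The bond order of C9-C4 at the transition state, 0.44, and that of C7-O5, 0.40, are about the same. The drawn double bonds of the carbonyl and the diene have changed as well, with a bond order of 1.41 for C4-O5 at the transition state and a bond order of 1.38 for C9-C8. What does the motion over the saddle point look like? C9-C4 makes up 53% of the stretching of the two forming bonds in the imaginary mode, and C7-O5 makes up 47% of the stretching of the two forming bonds in the imaginary mode. Along the path C9-C4 and C7-O5 change together, with a synchronicity of 0.94 at the transition state. How far have the new bonds come? C9-C4 has covered 46% of the way to its product bond order at the transition state, and C7-O5 has covered 41% of the way to its product bond order. On average the two forming bonds stand at 43% of their change in bond order. The blind forecast that the transition state would be central holds: the saddle point is central.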